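In `O=[C:6]=[CH2:9].FC=[C:3]=[O:5]>>O=[C:6]1[CH2:9]/[C:3](=C/F)[O:5]1`, two hydrogens sit on C9, a carbonyl oxygen sits on C6, O5 sits on C3, and next to C3 stands a carbon that bears one fluorine and one hydrogen. The step drawn here, read from left to right, is a [2+2] cycloaddition of two ketenes to a 4-alkylidene beta-lactone (the diketene type).

The left-hand molecule is ketene itself, `O=[C:6]=[CH2:9]`: a chain of oxygen, C6 and C9, with a double bond on each side of C6. C9 is a bare methylene end. The right-hand molecule is fluoroketene, `FC=[C:3]=[O:5]`: O5 is doubly bonded to C3, and C3 is doubly bonded to the carbon that carries the fluorine. Each molecule brings one of its two double bonds into the step: C9-C6 from ketene and C3-O5 from fluoroketene. The other double bond of each molecule stays in place. Two bonds form, and each joins an atom of one molecule to an atom of the other. C9-C3 forms between the methylene carbon of ketene and the middle carbon of fluoroketene. C6-O5 forms between the middle carbon of ketene and the oxygen of fluoroketene. C9-C6 drops to a single bond, and C3-O5 drops to a single bond. The product, `O=[C:6]1[CH2:9]/[C:3](=C/F)[O:5]1`, has a new four-membered ring, running C6, C9, C3, O5 and back to C6. In it, C6 keeps its carbonyl oxygen, C9 is a ring methylene, and C3 bears the exocyclic double bond to the fluorine-bearing carbon.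

Both barriers are electronic energies in the gas phase, counted from the separated molecules, on geometries from B3LYP-D3(BJ)/def2-SVP. From B3LYP-D3(BJ)/def2-SVP to B3LYP-D3(BJ)/def2-TZVP this step's barrier goes from 10.7 kcal/mol to 11.3 kcal/mol: by +0.6 kcal/mol. The 266 steps of its class computed alike show +2.5 kcal/mol in the median for that change, eight of ten between +1.2 kcal/mol and +3.4 kcal/mol: this step lies under the lower end of that span. For a next step of this class computed alike: add the class's median to the barrier at B3LYP-D3(BJ)/def2-SVP and allow for 1.3 kcal/mol: so near the sum came to the barrier at B3LYP-D3(BJ)/def2-TZVP in eight of ten or more of these steps. This step's own sum, 13.2 kcal/mol, misses its barrier at B3LYP-D3(BJ)/def2-TZVP by 1.9 kcal/mol: more than the allowance.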